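`CC(C)[C:1]#[N+:5][O-:6].C[C:8](C)=[CH2:7]>>CC(C)[C:1]1=[N:5][O:6][C:8](C)(C)[CH2:7]1`

`CC(C)[C:1]#[N+:5][O-:6].C[C:8](F)=[CH2:7]>>CC(C)[C:1]1=[N:5][O:6][C@@:8](C)(F)[CH2:7]1`

The two reactions drawn here belong to one class: read from left to right, each is a 1,3-dipolar cycloaddition of a nitrile oxide to an alkene.

Both reactions start from the same nitrile oxide: its carbon, C1, carries an isopropyl group and is triple-bonded to a positively charged nitrogen, N5, which holds a negatively charged oxygen, O6. Both alkene partners have a bare methylene end, C7, double-bonded to C8, and C8 carries one methyl group in each. In both reactions two new bonds form, C1-C7 and O6-C8. No bond breaks outright as drawn: C1-N5 goes from a triple to a double bond, and C7-C8 drops to a single bond. The one group that changes is the second substituent on C8. The methyl member has another methyl group there, and the fluoro member has a fluorine atom. C8 gains a bond in the reaction, so the changed group sits directly on a reacting atom. Each product is a five-membered ring of C1, N5, O6, C8 and C7, with the isopropyl group on C1. In the methyl member's product C8 holds two methyl groups. In the fluoro member's product C8 holds a methyl group and a fluorine atom, and it is drawn as one mirror form.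

Gaps of 1.0 kcal/mol or less are left uncalled; either member's barrier starts from the separated molecules; electronic energy and the gas phase apply to every barrier here; each structure is the one optimised at B3LYP-D3(BJ)/def2-SVP, whatever the level of its energy.

At B3LYP-D3(BJ)/def2-SVP, the methyl member has a barrier of 8.4 kcal/mol and the fluoro member one of 9.8 kcal/mol; the gap is 1.4 kcal/mol, and the lower barrier is the methyl member's.

The barriers at B3LYP-D3(BJ)/def2-TZVP are 11.4 kcal/mol for the methyl member and 12.8 kcal/mol for the fluoro member, a gap of 1.4 kcal/mol with the methyl member as the lower.

The change from B3LYP-D3(BJ)/def2-SVP to B3LYP-D3(BJ)/def2-TZVP moves the methyl member's barrier by +3.0 kcal/mol and the fluoro member's by +3.0 kcal/mol; the gap, the fluoro member's barrier less the methyl member's, stays at +1.4 kcal/mol: unchanged to the tenth.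

For the 781 pairs counted in this class, which 884 reactions make up, 2.8 kcal/mol is the median size of a barrier's move and 0.3 kcal/mol that of a gap's; eight of ten gaps move by 0.7 kcal/mol or less; where the gap is called at B3LYP-D3(BJ)/def2-SVP, in 445 pairs, the order holds at B3LYP-D3(BJ)/def2-TZVP in 378, turns in none and is too close to call in 67; the count takes in this pair too.

If a further pair of this class is in question, the gap at B3LYP-D3(BJ)/def2-TZVP is usually found within 0.7 kcal/mol of the gap at B3LYP-D3(BJ)/def2-SVP; the barriers themselves move at least twice as far: 2.8 kcal/mol in the median against 0.3 kcal/mol; these numbers are on the change of level alone, not on how true either level is.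

This pair's own move of the gap, 0.0 kcal/mol, lies within the 0.7 kcal/mol that covers eight cases of ten; the methyl member has the lower barrier at B3LYP-D3(BJ)/def2-SVP and at B3LYP-D3(BJ)/def2-TZVP alike: the order holds.

How often such an estimate holds was counted on some computed cases of the class; for further cases it may hold less often.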